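Look at the two molecules as drawn before you think about any energy. In `[BH3-:6][NH3+:8]` the boron B6 carries a formal negative charge and the nitrogen N8 a formal positive one, and each holds hydrogens. In `C/[N:3]=[CH:4]/c1ccc(Cl)cc1` a methyl group sits on N3, and a phenyl ring with chlorine in the para position sits on C4. What has to happen? H6-C4 forms and B6-H6 breaks; H8-N3 forms and H8-N8 breaks. The products are `BN` and `CNCc1ccc(Cl)cc1`.

How high would you put the climb from the structures alone? The forecaster pictured both hydrogens passing over in one concerted, cyclic transfer. It reasoned that hydride going to carbon and proton going to nitrogen should open the way without a catalyst. The forecaster thought the methyl group would help the nitrogen to take up the proton, and it thought the chlorinated ring would ease the arrival of hydride while also stabilising the starting imine. For the reaction energy, the forecaster judged the loss of two hydrogens from the boron partner to be roughly thermoneutral, and it expected the saturation of the double bond to release energy.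

Now you need a convention: barriers are counted from the separated molecules; unless something else is named they are given in electronic energy, in the gas phase, at ωB97M-V/def2-TZVP//B3LYP-D3(BJ)/def2-SVP. For this saddle point the calculation gives a barrier in electronic energy above the separated molecules at ωB97M-V/def2-TZVP//B3LYP-D3(BJ)/def2-SVP in the gas phase that comes to 14.1 kcal/mol. On that climb, the blind forecast of 22.0 kcal/mol for the barrier in electronic energy above the separated molecules at ωB97M-V/def2-TZVP//B3LYP-D3(BJ)/def2-SVP in the gas phase came out 7.9 kcal/mol too high. The blind forecast of -20.0 kcal/mol for the reaction energy in electronic energy between the separate, relaxed molecules of the two sides at ωB97M-V/def2-TZVP//B3LYP-D3(BJ)/def2-SVP in the gas phase came out 5.3 kcal/mol too high.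

Which other numbers describe the same saddle point? Zero-point energy is the vibrational energy that a molecule keeps even in its lowest state. With it you get a barrier in electronic energy with zero-point energy above the separated molecules at ωB97M-V/def2-TZVP//B3LYP-D3(BJ)/def2-SVP in the gas phase that comes to 12.2 kcal/mol. Next comes a barrier in enthalpy above the separated molecules at ωB97M-V/def2-TZVP//B3LYP-D3(BJ)/def2-SVP in the gas phase that comes to 11.5 kcal/mol. The following kind is a barrier in free energy (harmonic, 1 atm) above the separated molecules at ωB97M-V/def2-TZVP//B3LYP-D3(BJ)/def2-SVP in the gas phase that comes to 23.2 kcal/mol. Treat the low modes differently and you have a barrier in free energy (low modes after Grimme, 1 atm) above the separated molecules at ωB97M-V/def2-TZVP//B3LYP-D3(BJ)/def2-SVP in the gas phase that comes to 23.9 kcal/mol. Change the standard state as well, and you read a barrier in free energy (low modes after Grimme, 1 M) above the separated molecules at ωB97M-V/def2-TZVP//B3LYP-D3(BJ)/def2-SVP in the gas phase that comes to 22.0 kcal/mol.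

What do other levels say? On the geometries optimised at B3LYP-D3(BJ)/def2-SVP, the saddle point's and those of the minima on both sides, the barrier in electronic energy above the separated molecules in the gas phase comes to 7.1 kcal/mol at B3LYP-D3(BJ)/def2-SVP, 12.7 kcal/mol at M06-2X/def2-TZVP, 4.7 kcal/mol at PBE0-D3(BJ)/def2-SVP and 14.1 kcal/mol at ωB97M-V/def2-TZVP. Seen from the geometry's own level, going from B3LYP-D3(BJ)/def2-SVP to M06-2X/def2-TZVP//B3LYP-D3(BJ)/def2-SVP, in electronic energy in the gas phase, raises the barrier, counted from the separated molecules, by 5.7 kcal/mol. Likewise, going from B3LYP-D3(BJ)/def2-SVP to PBE0-D3(BJ)/def2-SVP//B3LYP-D3(BJ)/def2-SVP, in electronic energy in the gas phase, lowers the barrier, counted from the separated molecules, by 2.4 kcal/mol.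

And a surrounding medium? For toluene, going from the gas phase to the SMD (solvation model based on density) continuum model of toluene at B3LYP-D3(BJ)/def2-SVP, in electronic energy, raises the barrier, counted from the separated molecules, by 5.1 kcal/mol. For acetonitrile, going from the gas phase to the SMD (solvation model based on density) continuum model of acetonitrile at B3LYP-D3(BJ)/def2-SVP, in electronic energy, raises the barrier, counted from the separated molecules, by 9.8 kcal/mol.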